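How high is the barrier when this ring moves? Begin with the drawing.

`c1c(-c2cc3c(cccc3)cc2)[nH]c(=O)c([C@:4]2(OC(NC2=O)=O)[CH:7]2[CH2:5][CH2:6][O:2][CH2:1][CH2:3]2)c1`

The ring to watch runs C5-C6-O2-C1-C3-C7, and C7 bonds back to C5, which puts O2 across from C7. Its single branch leaves C7 for C4, a ring carbon of the oxazolidinedione, and C4 also carries a pyridone ring with a naphthyl group attached. The motion is a tetrahydropyran ring passing out of its chair. The chair is the one in which C4 on C7 is equatorial. Geometries and energies are those of a neural network potential, OrbMol v2. From the chair the ring passes to a twist-boat. The opposite chair lies beyond this step and was left out. A forecaster worked from the drawing and the motion alone.

The forecaster began with the saturated ether ring, noting that O2 lay directly opposite C7 and that the very bulky quaternary C4 sat equatorial in the starting chair, which made the start a clean reference with essentially no axial strain. Leaving the chair meant passing a half-chair-like or envelope-like geometry in which several ring torsions approached eclipsing. Against cyclohexane, the shorter carbon-oxygen bonds and the absence of hydrogens on O2 removed some eclipsing cost, and the forecaster took both the barrier and the twist-boat to lie a little below those of the carbocycle. The branch at C7 then added a modest penalty, as C7 lay far from O2, the ether gave no relief at that end, and the torsions around C7 had to flatten while carrying a large group. C4 could hold a pseudo-equatorial or isoclinal position in the twist-boat and escape serious flagpole contact, but the rotamer about C7-C4 had to adapt, and the hydrogens on C3 and C5 were thought to rub against the carbonyl and pyridone faces. Some attractive contact with the pyridone in the gas phase was allowed to offset part of this. On balance, the forecaster settled on a small increase over the parent ring for both the barrier and the twist-boat.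

Then came the calculation. The potential was trained to match ωB97M-V with def2-TZVPD. Now follow the ring along its path. Barriers count from the starting form, in gas-phase electronic energy, except where stated. The path crosses a saddle point 10.0 kcal/mol above the start in electronic energy. The path began from one initial conformer. On the barrier in electronic energy the forecaster said 10.8 kcal/mol, which is 0.8 kcal/mol too high. The vibrational analysis gives 9.7 kcal/mol as the free energy of activation at 298 K (low modes treated after Grimme). The total pucker of the ring moves from 0.58 Å through 0.61 Å at the transition state to 0.80 Å. The second minimum sits 5.1 kcal/mol above the first in electronic energy. In free energy at 298 K the end lies at 4.9 kcal/mol against the start. That minimum keeps a return barrier of 4.9 kcal/mol in electronic energy. For the end minus the start in electronic energy the guess stood at 6.0 kcal/mol, 0.9 kcal/mol too high.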